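Exam question: trace the step `C1CC[CH:5]=[N+:1]([O-:3])C1.c1coc([C:8]#[CH:6])c1>>c1coc([C:8]2=[CH:6][C@H:5]3CCCC[N:1]3[O:3]2)c1` from its reactant end to its product end, and state the height of its barrier and the way its two new bonds share the path.

Answer: the ring in which the bonds change has five atoms: C5, N1, O3, C8 and C6. As drawn, from left to right, this step is a 1,3-dipolar cycloaddition of a nitrone to an alkyne. The nitrone `C1CC[CH:5]=[N+:1]([O-:3])C1` supplies three of these atoms, with N1 standing between C5 and O3. C5 is double-bonded to N1, N1 has a formal positive charge, and O3 has a formal negative charge. C5 and N1 also belong to a six-membered ring, whose other four atoms are methylene carbons. The alkyne `c1coc([C:8]#[CH:6])c1` supplies the other two atoms: C6 and C8 share a triple bond, C6 carries a hydrogen, and C8 carries the furan ring. The product `c1coc([C:8]2=[CH:6][C@H:5]3CCCC[N:1]3[O:3]2)c1` has C5 bonded to C6 and O3 bonded to C8, so a new ring closes that runs through C5, C6, C8, O3 and N1. Two bonds form: C5-C6 and O3-C8. C5-N1 drops to a single bond. C6-C8 is drawn as a double bond in the product, and the furan ring stays on C8.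

Two conventions apply from here on. What follows is electronic energy at B3LYP-D3(BJ)/def2-SVP in the gas phase, with each barrier counted from the complex of the two partners, wherever nothing else is named. By bond order is meant the Wiberg bond order in the IAO basis, by charge the IAO charge.

Look at the atom pairs that join, C5 with C6 and O3 with C8: once 24% of the stretch of the path in which the bonds change lies behind, the electronic energy at B3LYP-D3(BJ)/def2-SVP in the gas phase has come to 10.9 kcal/mol above the complex of the two partners; C5-C6 measures 2.34 Å (bond order 0.18), O3-C8 measures 2.42 Å (0.13).

Where does the transition state lie? The transition state lies at 38% of the stretch of the path in which the bonds change.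

How high is the barrier there? The calculation gives a 12.7 kcal/mol barrier in electronic energy above the complex of the two partners at B3LYP-D3(BJ)/def2-SVP in the gas phase. Beside it stands a 15.7 kcal/mol barrier in electronic energy above the complex of the two partners at ωB97M-V/def2-TZVP//B3LYP-D3(BJ)/def2-SVP in the gas phase.

How far have the forming bonds come at that saddle point? The two forming bonds have made 29% of their change in bond order at the transition state, on average: by that measure (under 40% early, over 60% late) it is early; where it lies on the way, in per cent of the stretch, is another measure.

Do C5-C6 and O3-C8 change together or one after the other? Along the path O3-C8 lags behind C5-C6. C5-C6 has made half of its change by 46% of the stretch of the path in which the bonds change, and O3-C8 has made half of its change by 65% of that stretch. The path has a single stage.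

Then look at C5-C6 and O3-C8 once more: once 76% of the stretch of the path in which the bonds change lies behind, the electronic energy at B3LYP-D3(BJ)/def2-SVP in the gas phase has come to 8.1 kcal/mol below the complex of the two partners; C5-C6 measures 1.64 Å (bond order 0.89), O3-C8 measures 1.85 Å (0.66).

The path goes on beyond the point at 76% of that stretch: the energy there is still 32.2 kcal/mol above the minimum at the product end of the path. The step has a reaction energy of -40.3 kcal/mol in electronic energy between the minima at the two ends of the path at B3LYP-D3(BJ)/def2-SVP in the gas phase.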